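Start with the reaction as drawn: `CC[N+:3](=[CH2:1])[O-:8].N#C/[CH:6]=[CH:4]\C#N>>CC[N:3]1[CH2:1][C@H:6](C#N)[C@H:4](C#N)[O:8]1`. In the first partner, N3 stands between C1 and O8 and carries an ethyl group. C1 holds two hydrogens, N3 has the formal positive charge and O8 the formal negative charge. In the second partner, C6 and C4 each hold one hydrogen and one cyano group. C1-C6 forms and O8-C4 forms, so a ring of five atoms closes. C1-N3 drops to a single bond, and C6-C4 drops to a single bond.

What is changed? The second member has a (methoxycarbonyl)methyl group on N3 in place of the ethyl group: `[CH2:1]=[N+:3]([O-:8])CC(=O)OC`. The alkene stays as it was. The varied group stands on N3, which takes part in neither new bond, and N3 is bonded directly to both C1 and O8. Its ester group lies one carbon further off. Both reactions are followed along the exo path.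

What should this change do to the barrier? The forecaster reasoned that the alkene with its two cyano groups would draw electron density from the dipole. Ethyl was thought to donate mildly through its bond to N3. The forecaster judged that the ester should pull density through the methylene. The dipole would then be a poorer donor, and the barrier should be higher than with ethyl. The forecaster expected a gap of limited size because the ester is set apart from the dipole by that methylene. The forecaster expected the ethyl member to have the lower barrier.

How high are the two barriers? The setting, unless another is named: electronic energy, ωB97M-V/def2-TZVP//B3LYP-D3(BJ)/def2-SVP, the gas phase, with a barrier measured from the separated molecules. On the order of the two members: the blind forecast that the ethyl member would have the lower barrier does not hold: the barrier in electronic energy above the separated molecules at ωB97M-V/def2-TZVP//B3LYP-D3(BJ)/def2-SVP in the gas phase for the ethyl member, 7.5 kcal/mol, is higher than that for the (methoxycarbonyl)methyl member, 4.7 kcal/mol. Set side by side, the barrier in electronic energy above the separated molecules at ωB97M-V/def2-TZVP//B3LYP-D3(BJ)/def2-SVP in the gas phase of the (methoxycarbonyl)methyl member lies 2.8 kcal/mol below that of the ethyl member. The blind forecast of 1.5 kcal/mol for the gap by which the ethyl member would lie below the other, both barriers taken in electronic energy above the separated molecules at ωB97M-V/def2-TZVP//B3LYP-D3(BJ)/def2-SVP in the gas phase, came out 4.3 kcal/mol too large.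

What do the two transition states look like? The bonds to examine are the two that form, C1-C6 at the carbon end of the dipole and O8-C4 at its oxygen end, each reaching an atom bonded to N3. Charges are IAO charges and bond orders are Wiberg bond orders in the IAO basis, at B3LYP-D3(BJ)/def2-SVP. Placing the two structures beside each other, the two members are about the same in the C1-C6 distance, the O8-C4 distance, the charge on C1, the charge on O8, the charge on C6 and the charge on C4, all at the transition state. As for the position along the path, the transition state is central in both members.

Where does each step end? Both close the same ring, and the products differ only in the group on N3. At that end of the path, the reaction energy in electronic energy between the separate, relaxed molecules of the two sides at ωB97M-V/def2-TZVP//B3LYP-D3(BJ)/def2-SVP in the gas phase for the ethyl member, -30.4 kcal/mol, is higher than that for the (methoxycarbonyl)methyl member, -34.6 kcal/mol.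

How do the barriers look before the energies are refined? Finally, the geometry calculation itself has its own pair of barriers: the barrier in electronic energy above the separated molecules at B3LYP-D3(BJ)/def2-SVP in the gas phase for the ethyl member, 3.6 kcal/mol, is higher than that for the (methoxycarbonyl)methyl member, -0.4 kcal/mol.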